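Bonds made and broken in `C1CC([C@H:2]2[CH:5]=[N:4][CH2:3]2)C1>>C1CC(/[CH:2]=[CH:5]\[N:4]=[CH2:3])C1`: C2-C3 breaks, and no new bond forms between atoms that start apart. The other three changes are changes of order. C2-C5 rises to a double bond. N4-C3 rises to a double bond. C5-N4 drops to a single bond. That is the whole list.

Now the reactant. It is a four-membered ring of C2, C3, N4 and C5, with one double bond in it, between C5 and N4. C3 is a methylene carbon standing between C2 and N4. C2 carries one hydrogen and a cyclobutyl group, and it is the stereocentre of the drawing. C5 carries one hydrogen.

Cut C2-C3 and the ring is gone: the four atoms form an open chain running C2, C5, N4, C3. Count the electrons as pairs. The pair of C2-C3 and the second pair of the C5-N4 double bond are the two pairs to place, and the drawn product places them in C2-C5 and N4-C3. So the chain has two double bonds, joined through the single bond C5-N4, with C3 as a methylene end on nitrogen. No hydrogen moves: C2 and C5 keep one each, C3 keeps two. C2 is no stereocentre in the product; it is now part of a double bond, drawn with the cyclobutyl group and N4 cis across C2-C5. The cyclobutane ring carries no label and stands intact on C2 on both sides. All four changes belong to the same step, from one minimum to the other through one saddle point.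

How high is that saddle point?

Each number in a solvent rests on single points at the gas-phase geometries, in electronic energy at B3LYP-D3(BJ)/def2-SVP, and is set against the gas phase; the barrier is counted from the minimum at the reactant end of the path; up to 0.5 kcal/mol counts as about the same.

In the calculation, this ring opening has a barrier of 36.3 kcal/mol in the gas phase.

In acetonitrile the conductor-like model raises the barrier by 0.6 kcal/mol and SMD raises it by 1.3 kcal/mol.

In toluene the conductor-like model raises the barrier by 0.3 kcal/mol and SMD raises it by 0.9 kcal/mol: the first counts as about the same as in the gas phase.

In the conductor-like model the barrier comes out about the same in acetonitrile and in toluene: 0.3 kcal/mol apart.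

The charges are IAO charges.

The labelled atoms are C2, the ring carbon bearing the cyclobutyl group, C3, the methylene carbon, N4, the nitrogen, and C5, the carbon double-bonded to N4 in the reactant: C2-C3 breaks, C2-C5 and N4-C3 rise to double bonds, and C5-N4 drops to a single bond.

At the transition state the labelled atoms bear about as much charge, signs aside, as at the reactant end of the path.

In every 100 steps computed alike whose labelled atoms bear about as much charge, signs aside, at the transition state, acetonitrile in the conductor-like model lowers the barrier in 48, raises it in 17 and leaves it about the same in 35: this step belongs to the 17 with the higher barrier; in SMD acetonitrile raises this step's barrier.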